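In `CC(=O)c1cc[c:7]([O:2][C:8](C)=[S:1])cc1>>CC(=O)c1cc[c:7]([S:1][C:8](C)=[O:2])cc1`, the bond to be made is C7-S1 and the bond to be broken is C7-O2.

The step drawn here, read from left to right, is a 1,3 shift of an aryl group from oxygen to sulfur in O-aryl thiono compounds.

What is the reactant? It is built on a six-membered carbon ring with two substituents para to each other. One ring carbon carries an acetyl group, and the ring carbon para to it is C7. No atom bears a formal charge.

What sits at the reacting atoms? C7 has two ring neighbours, each bearing one hydrogen, and its third partner is the oxygen O2. O2 has two single bonds, one to C7 and one to C8. C8 carries a methyl group and a double bond to the sulfur S1. S1 has no other partner and stands at the end of the chain C7, O2, C8, S1.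

What is new in the product? The ring is now joined through C7 to S1, and S1 has two single bonds, one to C7 and one to C8. O2-C8 rises to a double bond and C8-S1 drops to a single bond. O2 is now the terminal carbonyl oxygen on C8.

In this class one molecule passes through the saddle point; level, geometries and harmonic frequencies: B3LYP-D3(BJ)/def2-SVP; an ideal gas, 298.15 K, 1 atm; barriers count from the reactant at its lowest located minimum. A Gibbs free energy of activation adds to the electronic barrier the changes in zero-point energy, thermal enthalpy and, times minus the temperature, entropy.

This step's correction, -1.0 kcal/mol, is the barrier in free energy, 38.9 kcal/mol, less the electronic barrier, 39.9 kcal/mol. In the 253 steps counted for this class the median correction is -1.1 kcal/mol, four in five from -1.8 kcal/mol to -0.4 kcal/mol; this step's correction lies inside that range.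

An estimate for a further step of the class: its electronic barrier with 1.1 kcal/mol taken off, give or take 0.7 kcal/mol; at least four counted steps in five bear that out. Here: 39.9 kcal/mol less 1.1 kcal/mol leaves 38.8 kcal/mol, against 38.9 kcal/mol computed: 0.1 kcal/mol apart, inside the margin.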